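`CC(C)/[CH:4]=[S+:8]/[O-:2].C1CC([CH:5]=[CH2:1])C1`

The bonds we have to make are C4-C1 and O2-C5, and we can write them straight into the reaction on the board: `CC(C)/[CH:4]=[S+:8]/[O-:2].C1CC([CH:5]=[CH2:1])C1>>CC(C)[C@@H:4]1[S:8][O:2][C@@H:5](C2CCC2)[CH2:1]1`. Let us read it from the left. In the first molecule, C4 carries the isopropyl group and is double-bonded to S8; S8 carries a formal positive charge and O2 a formal negative one. In the alkene, C5 carries the cyclobutyl ring and C1 is the methylene end. C4-S8 drops to a single bond. C1-C5 drops to a single bond. On the right, C4, S8, O2, C5 and C1 make up a ring of five atoms, with S8 and O2 still bonded to each other.

As drawn, from left to right, this step is a 1,3-dipolar cycloaddition of a sulfine (a thiocarbonyl oxide) to an alkene.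

We are looking at one saddle point, the exo one. How high is it? Counted from where? And how far does the number move when we keep the geometries and change the method?

We need a convention before we quote anything: energies are given in electronic energy at ωB97M-V/def2-TZVP//B3LYP-D3(BJ)/def2-SVP in the gas phase, unless something else is named, and a barrier is counted from the separated molecules. For our saddle point, the calculation gives an 18.2 kcal/mol barrier in electronic energy above the separated molecules at ωB97M-V/def2-TZVP//B3LYP-D3(BJ)/def2-SVP in the gas phase.

Where else can the count begin? The same saddle point has a 21.8 kcal/mol barrier in electronic energy above the complex of the two partners at ωB97M-V/def2-TZVP//B3LYP-D3(BJ)/def2-SVP in the gas phase. How far apart do the two zeros lie with the method that produced the geometries? Counted from the complex of the two partners the barrier in electronic energy at B3LYP-D3(BJ)/def2-SVP in the gas phase is 7.2 kcal/mol higher than counted from the separated molecules. Keep basis-set superposition in mind: with a double-zeta basis, partners that sit close use each other's basis functions, so the complex and the saddle point both come out a few kcal/mol too low relative to the separated molecules.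

Now we leave every structure where it is and change only the method. With the saddle point and the minima on both sides kept as optimised at B3LYP-D3(BJ)/def2-SVP, the barrier in electronic energy above the separated molecules in the gas phase comes to 7.3 kcal/mol at B3LYP-D3(BJ)/def2-SVP, 16.8 kcal/mol at B3LYP/6-31G(d), 10.6 kcal/mol at M06-2X/6-31G(d), 20.3 kcal/mol at ωB97X-D/def2-TZVP and 18.2 kcal/mol at ωB97M-V/def2-TZVP. Let us take these one at a time against the method of the geometries. For the first comparison, in electronic energy in the gas phase, the change from B3LYP-D3(BJ)/def2-SVP to B3LYP/6-31G(d)//B3LYP-D3(BJ)/def2-SVP raises the barrier, counted from the separated molecules, by 9.5 kcal/mol. For the second, in electronic energy in the gas phase, the change from B3LYP-D3(BJ)/def2-SVP to M06-2X/6-31G(d)//B3LYP-D3(BJ)/def2-SVP raises the barrier, counted from the separated molecules, by 3.4 kcal/mol. For the third, in electronic energy in the gas phase, the change from B3LYP-D3(BJ)/def2-SVP to ωB97X-D/def2-TZVP//B3LYP-D3(BJ)/def2-SVP raises the barrier, counted from the separated molecules, by 13.0 kcal/mol.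

The last thing we can vary on this board is the surroundings of the molecules, and we have three continuum models to look at. With the one, going from the gas phase to the SMD (solvation model based on density) continuum model of acetonitrile at B3LYP-D3(BJ)/def2-SVP, in electronic energy, raises the barrier, counted from the separated molecules, by 1.6 kcal/mol. With the next, going from the gas phase to a conductor-like polarizable continuum model of acetonitrile at B3LYP-D3(BJ)/def2-SVP, in electronic energy, raises the barrier, counted from the separated molecules, by 1.8 kcal/mol. With the third, going from the gas phase to the SMD (solvation model based on density) continuum model of toluene at B3LYP-D3(BJ)/def2-SVP, in electronic energy, raises the barrier, counted from the separated molecules, by 1.4 kcal/mol.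

That leaves the far side of the saddle point, where the ring stands closed. The step has a -34.3 kcal/mol reaction energy in electronic energy between the minima at the two ends of the path at ωB97M-V/def2-TZVP//B3LYP-D3(BJ)/def2-SVP in the gas phase. The same path shows a -39.6 kcal/mol reaction energy in electronic energy between the minima at the two ends of the path at B3LYP-D3(BJ)/def2-SVP in the gas phase.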